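`[CH2:1]=[CH:2][CH:5]=[O:8].CCO[CH:6]=[CH2:3]>>CCO[C@H:6]1[O:8][CH:5]=[CH:2][CH2:1][CH2:3]1`

`FC(F)(F)[C:5]([CH:2]=[CH2:1])=[O:8].CCO[CH:6]=[CH2:3]>>CCO[C@H:6]1[O:8][C:5](C(F)(F)F)=[CH:2][CH2:1][CH2:3]1`

As drawn, from left to right, either reaction is a hetero-Diels-Alder reaction of a heterodiene with an alkene.

One group separates the two structures: the formyl member carries a formyl group on C2, and the trifluoroacetyl member carries a trifluoroacetyl group there. C5 therefore bears a hydrogen atom in the formyl member and a trifluoromethyl group in the trifluoroacetyl member. In both members the heterodiene is the chain C1, C2, C5, O8, in which a carbon-carbon double bond, C1-C2, is joined through C2-C5 to the carbonyl bond C5-O8. The alkene is the same in both: ethyl vinyl ether, with the double bond C3-C6 and the ethoxy group on C6. Two bonds form. C1-C3 joins the two methylene ends, and O8-C6 joins the carbonyl oxygen to the carbon bearing the ethoxy group. No pair of bonded atoms comes apart. C1-C2 drops to a single bond, C5-O8 drops to a single bond, C3-C6 drops to a single bond, and C2-C5 rises to a double bond. The trifluoromethyl group sits on C5, an atom that forms neither new bond and stands next to O8, which forms one. Each product is a dihydropyran, a six-membered ring of O8, C5, C2, C1, C3 and C6 carrying the ethoxy group on C6.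

A gap is called only where it is larger than 1.0 kcal/mol; every barrier below is an electronic energy at B3LYP-D3(BJ)/def2-SVP; the energies in both media rest on the geometries optimised in the gas phase; for either member a barrier is the height above the separated molecules. In the gas phase one finds a barrier of 10.7 kcal/mol for the formyl member and of 3.9 kcal/mol for the trifluoroacetyl member; the gap is 6.8 kcal/mol, and the lower barrier is the trifluoroacetyl member's. For the formyl member the barrier in a conductor-like polarizable continuum model of toluene is 10.9 kcal/mol, for the trifluoroacetyl member it is 3.4 kcal/mol: the two lie 7.5 kcal/mol apart, and the trifluoroacetyl member has the lower barrier. Between the gas phase and the conductor-like model of toluene the two barriers move by +0.2 kcal/mol (the formyl member) and -0.5 kcal/mol (the trifluoroacetyl member); with its sign, as the trifluoroacetyl member's barrier less the formyl member's, the gap reads -6.8 kcal/mol and then -7.5 kcal/mol: a move of 0.7 kcal/mol. Taking the counted pairs of the class together, 110 pairs of 138 reactions, a gap moves by 0.2 kcal/mol in the median where a barrier moves by 0.5 kcal/mol (sizes alone), and by 0.6 kcal/mol or less in eight pairs of ten; the order that is called in the gas phase, in 65 pairs, stands in the conductor-like model of toluene in 63, is turned round in none and is too close to call in 2; this pair is among those counted. For a further pair of this class, carry the gap over from the gas phase to the conductor-like model of toluene unchanged and allow 0.6 kcal/mol, which covers eight cases of ten; a barrier by itself moves by 0.5 kcal/mol in the median, at least twice as far as a gap (0.2 kcal/mol); these numbers leave aside how near the continuum model comes to the truth. This pair's gap moves by 0.7 kcal/mol, beyond the allowance of 0.6 kcal/mol; the pair's order holds: the trifluoroacetyl member has the lower barrier in the gas phase and in the conductor-like model of toluene.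

How often such an estimate holds was counted on some computed cases of the class; for further cases it may hold less often.

Outside that comparison, on the same geometries, the more reliable ωB97M-V/def2-TZVP gives gas-phase barriers of 17.9 kcal/mol for the formyl member and 11.3 kcal/mol for the trifluoroacetyl member.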